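`[H]/N=C1\C[C:3](=O)[O:9][CH:6]1C>>[H]/N=C(\C[CH:3]=O)[C:6](C)=[O:9]` is the first reaction and `C=[C:10]1C[C:8](C)=[C:4](N)[NH:12]1>>[H]/[N:12]=[C:4](\N)[C:8]1(C)C[C:10]1=C` is the second reaction. Which of the two has the higher barrier, the opening of the cyclic ester into a chain or the turning of the nitrogen ring into a three-membered carbon ring, and how does the gap between them compare in electronic energy and in free energy?

Take the first reaction the way a chemist reads it off the page. The starting material is a five-membered ring that holds a cyclic ester: C3 carries the carbonyl oxygen, and O9 is the ring oxygen that joins C3 to C6. C6 carries a methyl group and H6. The ring carbon next to C6 has a double bond to a nitrogen that bears a hydrogen, which makes it an imine carbon. A methylene group links that imine carbon to C3.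

Now the changes. C3-O9 breaks, and the ring is gone. C6-H6 breaks and C3-H6 forms in the same step. C6-O9 rises to a double bond. At the transition state the reacting atoms H6, C3, C6 and O9 form a ring of four atoms. The carbonyl oxygen on C3 stays where it is, so the ester carbon turns into an aldehyde carbon. What stands at the end is an open chain: C3 is the aldehyde carbon, C6 is the carbon of a methyl ketone, and the methylene group and the imine sit between them, untouched.

Now the second reaction. Its starting material is also a five-membered ring, this time with a nitrogen in the ring: N12 bears a hydrogen and joins C4 to C10. C4 carries an amino group and has a double bond to C8, and C8 carries a methyl group. C10 carries a methylene group on a double bond outside the ring, and a ring methylene group links C10 to C8.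

N12-C10 breaks, and the five-membered ring opens there. C10-C8 forms across the ring, and a three-membered ring of C8, C10 and the ring methylene carbon appears. N12-C4 rises to a double bond, and C4-C8 drops to a single bond. At the transition state the reacting atoms C4, C8, C10 and N12 form a ring of four atoms. What stands at the end is the three-membered ring with the outer methylene group still on C10. The methyl group stays on C8, the amino group stays on C4, and N12 keeps its hydrogen, now on a double bond to C4 outside the ring.

Put the two drawings next to each other. Both start from a five-membered ring with a methyl group on a ring carbon, a ring methylene group and a nitrogen that bears a hydrogen, and both lose a ring bond to the heteroatom. That heteroatom is oxygen in the first reaction and nitrogen in the second reaction. The first reaction trades a ring ester for an aldehyde and a ketone on one chain. The second reaction trades a ring with a carbon-carbon double bond inside it for a three-membered ring and a carbon-nitrogen double bond outside it. Hydrogens in the cyclic ester sit on the methyl group, the methylene group, the imine nitrogen and C6, and H6 is the one that changes its partner. Hydrogens in the nitrogen ring sit on the two methylene groups, the methyl group, the amino group and N12, and each stays on its atom.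

Side by side, one or more of the bonds that form or break in the first reaction end at a hydrogen atom, in the second reaction none does; both start from one molecule and end as one; the two are paired because their electronic barriers lie within 5.0 kcal/mol, their heavy atoms within three, they share no molecule and are not of one class.

Each barrier is counted from the minimum at the reactant end of the path; all stand at ωB97M-V/def2-TZVP on geometries from B3LYP-D3(BJ)/def2-SVP in the gas phase. A frequency calculation at B3LYP-D3(BJ)/def2-SVP gives the zero-point and thermal terms; the temperature is 298.15 K. The barrier of the first reaction, kind by kind, in kcal/mol: 82.4 (electronic energy), 77.3 (with zero-point energy), 77.5 (enthalpy), 77.5 (free energy, harmonic, 1 atm), 77.2 (free energy, low modes after Grimme, 1 M). The second reaction's barrier in kcal/mol: electronic energy 77.8; with zero-point energy 74.8; enthalpy 75.0; free energy (harmonic, 1 atm) 74.6; free energy (low modes after Grimme, 1 M) 74.6. A move of the standard state from 1 atm to 1 M changes neither free-energy barrier: one species goes in and one saddle point comes out in each reaction. What is left of the last step once the standard state is set aside, about -0.4 in the first reaction and about 0.0 kcal/mol in the second, is the low modes' treatment after Grimme.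

The first reaction's barrier is the higher in both: by 4.6 kcal/mol in electronic energy and by 2.6 kcal/mol in free energy (low modes after Grimme, 1 M), a gap narrower by 2.0 kcal/mol. Zero-point energy gives -2.1, the step to enthalpy 0.0, the step to free energy +0.4 and the last step -0.3 kcal/mol to the first reaction's barrier less the second's; a plus raises the first reaction's barrier against the second's. Of the four steps zero-point energy moves the gap most; among pairs of this kind (a hydrogen at the changing bonds in one reaction alone; both from one molecule to one) chosen as this one is, computed alike, in which one step leads at all, it is that step in 74 of every 100. Zero-point energy shifts the first reaction's barrier by -5.1 and the second reaction's by -3.0 kcal/mol; the lower of the two steps is the first reaction's.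

C6-H6 sits in the cyclic ester at the ring carbon that carries the methyl group and O9, next to the imine carbon. As drawn, the first reaction starts with seven bonds to hydrogen, the second with ten. Above 2,500 cm-1 the first reaction has seven modes in the reactant and six at the saddle point, the second ten and ten; in both the first count equals the number of bonds to hydrogen atoms; C6-H6, the one bond to hydrogen that breaks in the first reaction, stands beside one such mode that is missing at its saddle point; the second reaction has no bond to hydrogen that breaks and keeps every such mode. The modes above 2,500 cm-1 move the first reaction's barrier by -4.3 and the second's by +0.1 kcal/mol: the first reaction's part is the lower; all other modes together move the first's by -0.8 and the second's by -3.1 kcal/mol. As in 79 of 100 pairs of this kind, the reaction with a hydrogen among the atoms whose bonds form or break has the lower zero-point step; this share is counted over all pairs of the kind, and asks only which zero-point step is the lower. Stretches of bonds to hydrogen make up the modes above 2,500 cm-1; the first reaction's saddle point has one such stretch fewer than the reactant, that of the bond to hydrogen that breaks, and that stretch's zero-point energy comes off the barrier; all other modes together close again 2.3 kcal/mol of the gap of 4.4 kcal/mol that the modes above 2,500 cm-1 put between the two zero-point steps.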